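How well can this step be judged from the structures alone, and how far off was the forecast made that way?

Start with what the forecaster could see, and what it could not. It saw the structures, the bonds that change, the level and the medium; it saw no number of the calculation. Two molecules meet here. Partner A is `[H]/[N:6]=[N:7]/[CH:4]=[CH2:5]`, which bears C4, C5, N6 and N7, and partner B is `N/[CH:3]=[N:1]/O`, which bears N1 and C3. In partner A, C4 carries the double bond to C5 and is tied to N7, which is double-bonded to N6. In partner B, N1 bears the hydroxyl group and C3 bears the amino group. N1-C4, C5-N7 and C3-N6 form in this step, while C4-C5, N7-N6 and C3-N1 each drop to a single bond. The product holds a five-membered ring of C3, N6, N7, C4 and N1, and a three-membered ring of N7, C4 and C5. At the transition state the reacting atoms form a ring of six atoms.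

The forecaster reasoned that the amino group and the oxime conjugation would deactivate C3 toward attack. It thought the lone pair of N1 would be partly tied up with the adjacent oxygen. It judged the closure of C5 onto N7 to be the most expensive item. It argued that this closure would destroy the conjugation in partner A and would have to run alongside two other bond formations. The forecaster inferred a value for the barrier from these costs. For N1-C4 it expected a partly formed bond. It reasoned that C5-N7 should be fairly short because the transition state would already have to commit to ring closure. The forecaster assumed a product high in energy above the complex, and it concluded that the transition state would lie late.

Turn now to the computed path. The level is ωB97M-V/def2-TZVP//B3LYP-D3(BJ)/def2-SVP in the gas phase and the energies are given in electronic energy, unless something else is named; a barrier is counted from the complex of the two partners. The optimised saddle point carries a single imaginary frequency of 414i cm-1. Reaching that geometry has a price in distortion and a return in interaction. The 42.6 kcal/mol of electronic energy to distort partner A, the 16.1 kcal/mol of electronic energy to distort partner B and the electronic interaction energy of -23.4 kcal/mol between them add up to the barrier of 35.3 kcal/mol in electronic energy above the separated molecules at B3LYP-D3(BJ)/def2-SVP in the gas phase. For the whole step the calculation has a barrier in electronic energy above the complex of the two partners at ωB97M-V/def2-TZVP//B3LYP-D3(BJ)/def2-SVP in the gas phase that comes to 43.6 kcal/mol. The blind forecast of 40.0 kcal/mol for the barrier in electronic energy above the complex of the two partners at ωB97M-V/def2-TZVP//B3LYP-D3(BJ)/def2-SVP in the gas phase lies 3.6 kcal/mol under the calculated value.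

Next come the new bonds, one at a time. Take N1-C4: the path ends with N1-C4 at 1.44 Å at the product end of the path, and the saddle point has N1-C4 at 1.57 Å at the transition state. The forecast of 2.05 Å for N1-C4 is 0.48 Å longer than the calculated value. For the three-membered ring, the path finishes with C5-N7 at 1.50 Å at the product end of the path, while the saddle point has C5-N7 at 2.27 Å at the transition state. The forecast of 1.85 Å for C5-N7 is 0.42 Å shorter than the calculated value. The remaining new bond comes in with C3-N6 at 1.94 Å and ends with C3-N6 at 1.49 Å at the product end of the path.

Lengths give one view of the geometry, and bond orders give another. The charges are IAO charges and the bond orders are of Wiberg's kind, in the IAO basis, at B3LYP-D3(BJ)/def2-SVP. Which way does charge move between the partners? The gap from the HOMO of partner A to the LUMO of partner B at B3LYP-D3(BJ)/def2-SVP, 7.2 eV, is larger than the gap from the HOMO of partner B to the LUMO of partner A at B3LYP-D3(BJ)/def2-SVP, 3.8 eV. Partner A has taken up 0.18 e of charge at the transition state. The new bonds stand at an N1-C4 bond order of 0.79 at the transition state, a C3-N6 bond order of 0.45 and a C5-N7 bond order of 0.33. The three drawn double bonds show a C4-C5 bond order of 1.15, an N7-N6 bond order of 1.62 and a C3-N1 bond order of 1.18. What of the sequence along the path? Along the path the bonds change in one stage, and along the path N1-C4 changes before C3-N6. Measured as progress, N1-C4 has covered 78% of the way to its product bond order at the transition state, and C5-N7 has covered 30% of the way to its product bond order. On average the three forming bonds stand at 52% of their change in bond order. That brings us to the look of the transition state: the blind forecast that the transition state would be late does not hold: this is a central transition state.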